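`C/[N:9]=[N+:2](\C)[N-:7]C.C1CC1[C:5]#[CH:8]`

We have two bonds to make on this board, N9-C8 and N7-C5, and the step as drawn is `C/[N:9]=[N+:2](\C)[N-:7]C.C1CC1[C:5]#[CH:8]>>C[N:9]1[N:2](C)[N:7](C)[C:5](C2CC2)=[CH:8]1`. Neither side of the drawing shows a bond breaking outright. The other changes lie within the two molecules: N9-N2 drops to a single bond, and the triple bond between C5 and C8 becomes a double bond in the product.

Let us read the left side atom by atom. In the three-nitrogen chain, N9, N2 and N7 each carry a methyl group; N2 has the formal positive charge and N7 the formal negative one. In the other molecule, C5 bears the cyclopropyl ring and C8 bears a hydrogen. The product joins N9 to C8 and N7 to C5, so the chain and the two alkyne carbons close a five-membered ring, and the formal charges are gone.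

As drawn, from left to right, this step is a 1,3-dipolar cycloaddition of an azimine to an alkyne.

At the saddle point, the reacting atoms N9, N2, N7, C5 and C8 form a ring of five atoms. We take this saddle point and the minima on both sides as optimised at B3LYP-D3(BJ)/def2-SVP in gas phase. That is the geometry's own level, and every other level we bring to the board is a single point on those geometries. For the energies on this board, the level is B3LYP-D3(BJ)/def2-SVP in the gas phase and the energies are given in electronic energy, unless something else is named; a barrier is counted from the separated molecules.

So what does each other level do to the height of this one saddle point? And what value does the barrier take at each of them?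

We begin by changing the basis set alone. Going from B3LYP-D3(BJ)/def2-SVP to B3LYP-D3(BJ)/6-31G(d)//B3LYP-D3(BJ)/def2-SVP, in electronic energy in the gas phase, moves the barrier, counted from the separated molecules, by 1.0 kcal/mol, which counts as about the same. Now the basis set stays and the functional changes. Going from B3LYP-D3(BJ)/def2-SVP to B3LYP/def2-SVP//B3LYP-D3(BJ)/def2-SVP, in electronic energy in the gas phase, raises the barrier, counted from the separated molecules, by 8.1 kcal/mol. Then we change both at once. Going from B3LYP-D3(BJ)/def2-SVP to B3LYP/6-31G(d)//B3LYP-D3(BJ)/def2-SVP, in electronic energy in the gas phase, raises the barrier, counted from the separated molecules, by 7.1 kcal/mol. One level remains, with another functional again. Going from B3LYP-D3(BJ)/def2-SVP to M06-2X/6-31G(d)//B3LYP-D3(BJ)/def2-SVP, in electronic energy in the gas phase, moves the barrier, counted from the separated molecules, by 0.6 kcal/mol, which counts as about the same.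

Now the barriers themselves, in the same order. The calculation gives a barrier of 15.0 kcal/mol in electronic energy above the separated molecules at B3LYP-D3(BJ)/def2-SVP in the gas phase. We write beside it a barrier of 14.1 kcal/mol in electronic energy above the separated molecules at B3LYP-D3(BJ)/6-31G(d)//B3LYP-D3(BJ)/def2-SVP in the gas phase. Next on the board goes a barrier of 23.1 kcal/mol in electronic energy above the separated molecules at B3LYP/def2-SVP//B3LYP-D3(BJ)/def2-SVP in the gas phase. Then comes a barrier of 22.2 kcal/mol in electronic energy above the separated molecules at B3LYP/6-31G(d)//B3LYP-D3(BJ)/def2-SVP in the gas phase. The end of the row carries a barrier of 15.7 kcal/mol in electronic energy above the separated molecules at M06-2X/6-31G(d)//B3LYP-D3(BJ)/def2-SVP in the gas phase.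

What does each of these levels give for the whole step, from the two molecules on the left to the ring on the right? We start from a reaction energy of -53.6 kcal/mol in electronic energy between the separate, relaxed molecules of the two sides at B3LYP-D3(BJ)/def2-SVP in the gas phase. Beside it we put a reaction energy of -52.9 kcal/mol in electronic energy between the separate, relaxed molecules of the two sides at B3LYP-D3(BJ)/6-31G(d)//B3LYP-D3(BJ)/def2-SVP in the gas phase. Next comes a reaction energy of -45.6 kcal/mol in electronic energy between the separate, relaxed molecules of the two sides at B3LYP/def2-SVP//B3LYP-D3(BJ)/def2-SVP in the gas phase. The row goes on with a reaction energy of -44.9 kcal/mol in electronic energy between the separate, relaxed molecules of the two sides at B3LYP/6-31G(d)//B3LYP-D3(BJ)/def2-SVP in the gas phase. It closes with a reaction energy of -57.6 kcal/mol in electronic energy between the separate, relaxed molecules of the two sides at M06-2X/6-31G(d)//B3LYP-D3(BJ)/def2-SVP in the gas phase. Outside that comparison, ωB97M-V/def2-TZVP, which benchmarks usually find more accurate, gives this step a barrier of 19.3 kcal/mol and a reaction energy of -53.7 kcal/mol on the same geometries.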